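The bonds to be made and broken, named by their atom labels, stand in this reaction: `C[NH:5][CH2:2][NH:3][CH:6]=O>>[NH:3]=[CH2:2].C[NH:5][CH:6]=O`. A carbon-nitrogen bond forms, two carbon-nitrogen bonds break and a carbon-nitrogen single bond becomes a double bond: this step and the other members of its class, steps that start from one molecule, taken from a public data set and computed anew, share this pattern of bonds. The class takes in which changing bonds share an atom and leaves out all else in a structure; in size the members go up to 10 non-hydrogen atoms.

N5-C6 has to be made; N3-C6 and C2-N5 have to be broken. The reactant `C[NH:5][CH2:2][NH:3][CH:6]=O` is a single open chain. A methyl group and one hydrogen sit on N5. C2 is a methylene carbon that links N5 to N3. N3 carries one hydrogen and is bonded to C6, a formyl carbon with one hydrogen of its own and a double bond to oxygen. N5 and C6 are not bonded in the reactant: they stand at the two ends of the stretch N5, C2, N3, C6, three bonds apart. At the saddle point N3, C2, N5 and C6 make up a ring of four atoms. The one molecule gives two. C2-N3 rises to a double bond in methanimine `[CH2:2]=[NH:3]`, where C2 bears two hydrogens and N3 one. N5-C6 is the new bond in `C[NH:5][CH:6]=O`, a formamide in which C6 bears N5 in place of N3, and N5 bears the methyl group, one hydrogen and C6.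

One level throughout, B3LYP-D3(BJ)/def2-SVP, gas phase, geometries and harmonic frequencies included; in this class one molecule passes through the saddle point; each barrier is taken from the minimum at the reactant end of the path. A barrier with zero-point energy is the electronic barrier plus the change in the energy that vibrations retain at absolute zero. This step has an electronic barrier of 68.3 kcal/mol; with zero-point energy it stands at 66.0 kcal/mol: a correction of -2.3 kcal/mol. Among 156 steps of this class the correction runs from -3.6 kcal/mol to -1.6 kcal/mol in four cases of five, with -2.5 kcal/mol as its median; the step told here lies inside that range. With 2.5 kcal/mol taken off, the electronic barrier met the barrier with zero-point energy within 1.1 kcal/mol in at least four of five counted steps; the same serves for a further step of the class. On this step the rule predicts 65.8 kcal/mol, the calculation finds 66.0 kcal/mol, 0.2 kcal/mol away, inside the margin.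

How often such an estimate holds was counted on some computed cases of the class; for further cases it may hold less often.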